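Notes to self on the boron-complexed acrylamide plus cyanofuran cycloaddition. Start with what the drawings show. The diene is `N#C[c:2]1[cH:3][cH:4]o[cH:5]1`, a five-membered ring with one oxygen. The cyano group sits on C2. C5 and C4 are the two carbons next to the ring oxygen, and C5 is also the neighbour of C2. The other partner is `N/C(=[O+]\[B-](Cl)(Cl)Cl)[CH:8]=[CH2:1]`. Its alkene is C1-C8, where C1 is the methylene end and C8 carries the amide carbon. The amide oxygen is bound to a boron bearing three chlorines, drawn with a formal plus on oxygen and a formal minus on boron.

The product is `N#C[C:2]1=[CH:3][C@@H:4]2O[C@H:5]1[C@H:8](/C(N)=[O+]/[B-](Cl)(Cl)Cl)[CH2:1]2`. Two bonds form, C4-C1 and C5-C8. Inside the old furan ring, C3-C2 rises to a double bond, while C4-C3 drops to a single bond and C2-C5 drops to a single bond. The alkene bond C1-C8 drops to a single bond as well. So the substituted alkene carbon C8 ends up on C5, next to the carbon with the cyano group, and the ring oxygen becomes a bridge between C4 and C5. At the saddle point the reacting atoms form a ring of six atoms; its shape is endo, with the amide carbonyl group s-cis to the alkene C1-C8 and with boron anti.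

All geometries come from B3LYP-D3(BJ)/def2-SVP in the gas phase: the saddle point and the minima on both sides. Every other level is a single point on those geometries.

Questions to keep open while reading on. How high is the barrier at the geometry's own level? What does each of the other levels make of it? By how much, and which way, does each one shift against the geometry's own level?

Convention before any number: energies are given in electronic energy at B3LYP-D3(BJ)/def2-SVP in the gas phase, unless something else is named, and a barrier is counted from the separated molecules.

For the barriers, taken one name after another, on the geometries optimised at B3LYP-D3(BJ)/def2-SVP, the saddle point's and those of the minima on both sides, the barrier in electronic energy above the separated molecules in the gas phase comes to 9.5 kcal/mol at B3LYP-D3(BJ)/def2-SVP, 9.9 kcal/mol at B3LYP-D3(BJ)/6-31G(d), 13.7 kcal/mol at M06-2X/6-31G(d), 17.6 kcal/mol at M06-2X/def2-TZVP, 6.9 kcal/mol at PBE0-D3(BJ)/def2-SVP and 15.0 kcal/mol at ωB97X-D/6-311+G(d,p).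

The reaction energies get a paragraph of their own. The geometry's own level has a reaction energy in electronic energy between the separate, relaxed molecules of the two sides at B3LYP-D3(BJ)/def2-SVP in the gas phase that comes to -9.4 kcal/mol. With the other basis set I find a reaction energy in electronic energy between the separate, relaxed molecules of the two sides at B3LYP-D3(BJ)/6-31G(d)//B3LYP-D3(BJ)/def2-SVP in the gas phase that comes to -11.1 kcal/mol. Next comes a reaction energy in electronic energy between the separate, relaxed molecules of the two sides at M06-2X/6-31G(d)//B3LYP-D3(BJ)/def2-SVP in the gas phase that comes to -13.7 kcal/mol. Then there is a reaction energy in electronic energy between the separate, relaxed molecules of the two sides at M06-2X/def2-TZVP//B3LYP-D3(BJ)/def2-SVP in the gas phase that comes to -8.3 kcal/mol. The fifth entry is a reaction energy in electronic energy between the separate, relaxed molecules of the two sides at PBE0-D3(BJ)/def2-SVP//B3LYP-D3(BJ)/def2-SVP in the gas phase that comes to -18.1 kcal/mol. The remaining one is a reaction energy in electronic energy between the separate, relaxed molecules of the two sides at ωB97X-D/6-311+G(d,p)//B3LYP-D3(BJ)/def2-SVP in the gas phase that comes to -12.9 kcal/mol.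

Now the shifts of the barrier, same order of levels. In electronic energy in the gas phase, the change from B3LYP-D3(BJ)/def2-SVP to B3LYP-D3(BJ)/6-31G(d)//B3LYP-D3(BJ)/def2-SVP moves the barrier, counted from the separated molecules, by 0.3 kcal/mol, which counts as about the same. In electronic energy in the gas phase, the change from B3LYP-D3(BJ)/def2-SVP to M06-2X/6-31G(d)//B3LYP-D3(BJ)/def2-SVP raises the barrier, counted from the separated molecules, by 4.2 kcal/mol. In electronic energy in the gas phase, the change from B3LYP-D3(BJ)/def2-SVP to M06-2X/def2-TZVP//B3LYP-D3(BJ)/def2-SVP raises the barrier, counted from the separated molecules, by 8.1 kcal/mol. In electronic energy in the gas phase, the change from B3LYP-D3(BJ)/def2-SVP to PBE0-D3(BJ)/def2-SVP//B3LYP-D3(BJ)/def2-SVP lowers the barrier, counted from the separated molecules, by 2.6 kcal/mol. In electronic energy in the gas phase, the change from B3LYP-D3(BJ)/def2-SVP to ωB97X-D/6-311+G(d,p)//B3LYP-D3(BJ)/def2-SVP raises the barrier, counted from the separated molecules, by 5.5 kcal/mol.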